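Look at `C[CH2:1][C@H:2]1[N:3](Cc2c(O)ccc3c(=O)c(-c4nc5ccccc5s4)coc23)[CH2:7][CH2:5][CH2:6][CH2:4]1`. Begin at the far end, with the benzothiazole, a benzene ring fused to a ring holding sulfur and nitrogen. The carbon between those two atoms is your first stop, and from it a single bond leads into the chromone core. There you land on the carbon beside the ketone carbon. Walk on across the core, past the ring oxygen, to the fused benzene ring. It carries a hydroxy group, and on the neighbouring carbon sits a methylene bridge. Follow that bridge and you arrive at N3, the gateway to the moving part, the saturated ring C2-C4-C6-C5-C7-N3. N3 holds the whole aromatic arm you have just walked along. Its neighbour C2 is a stereocentre and carries an ethyl group, attached through C1. The remaining ring atoms, C4, C6, C5 and C7, are plain methylene groups. No bond forms or breaks: this is a piperidine ring leaving its chair. The drawing gives you connections and leaves the shape open, and you have several questions to put to it. A neural network potential named OrbMol v2 yielded energies and geometries. Where does the ethyl group point? The chair is the one in which C1 on C2 is axial. A chair with an axial group need not be the lower of the ring's two chairs. What does the ring as a whole become? A chair stands at the start and a boat-like form at the end. How deep is the fold along the way? The total pucker of the ring moves from 0.53 Å through 0.55 Å at the saddle point to 0.69 Å. And what happens at N3, with its long arm? The total of the bond angles around N3 is about 345° in the chair, 338° at the saddle point and about 345° in the boat-like form. The potential was built to copy ωB97M-V/def2-TZVPD. Now, what does the journey cost you? Gas-phase electronic energy is meant, measured from the first minimum, save where noted. The path crosses a saddle point 9.0 kcal/mol above the start in electronic energy, and the thermal correction gives 9.5 kcal/mol as the free energy of activation at 298 K (low modes treated after Grimme). The path began from one initial conformer. Note also 5.7 kcal/mol in electronic energy for the reverse step. The step ends 3.3 kcal/mol above its start in electronic energy. The free energy of the step at 298 K comes to 2.9 kcal/mol. Other ways out of this chair, and the other chair, were not computed.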